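On seeing `CC(C)Cc1ccc[c:3](-[c:4]2[n:5][o:7][c:6](=O)[o:9]2)c1>>CC(C)Cc1ccc[c:3]([N:5]=[C:4]=[O:9])c1.O=[C:6]=[O:7]`, the forecaster reasoned that the weak N5-O7 bond would be the trigger. As drawn, from left to right, this step is a loss of carbon dioxide from a dioxazolone to an isocyanate (the Lossen type).

What do the structures show? The reactant carries a five-membered ring. That ring runs through C4, N5, O7, C6 and O9, and C6 also bears a carbonyl oxygen. The arene is attached through C3, which is bonded to C4. As drawn, C3-N5 forms, while C3-C4, N5-O7 and C6-O9 break.

What should the saddle point look like? The forecaster expected N5-O7 to be the most advanced coordinate, stretched past a normal single bond. The forecaster reasoned that C6-O9 would lag somewhat because carbon dioxide formation should follow the opening of the nitrogen-oxygen link. It reasoned that the carbonyl carbon would still be partly held by O9. The aryl shift from C4 to N5 was expected to be the least advanced event. The forecaster judged that the transition state would be central, since the nitrogen-oxygen cleavage should be far along while the migration should only be beginning.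

How high should the climb be? The forecaster reasoned that bond breaking must precede much of the compensating bond making, and that the barrier would be typical for the loss of carbon dioxide from such heterocycles with rearrangement.

Now the calculation. What length does N5-O7 reach? The optimised reactant has an N5-O7 distance of 1.41 Å at the reactant end of the path, and the saddle point has an N5-O7 distance of 1.95 Å at the transition state. The forecast of 1.95 Å for N5-O7 is exactly the calculated value and counts as a hit.

Next comes the other ring bond that must break. The path opens with a C6-O9 distance of 1.38 Å at the reactant end of the path, and the saddle point has a C6-O9 distance of 2.08 Å at the transition state. The forecast of 1.75 Å for C6-O9 is 0.33 Å shorter than the calculated value.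

Where does the aryl carbon stand? It is bonded to C4 in the reactant and to N5 in the isocyanate. The path opens with a C3-C4 distance of 1.46 Å at the reactant end of the path, and the saddle point has a C3-C4 distance of 1.53 Å at the transition state. The new bond spans a C3-N5 distance of 2.14 Å there, and the path closes with a C3-N5 distance of 1.39 Å at the product end of the path.

How far has each bond come? By bond order is meant the Wiberg bond order in the IAO basis, by charge the IAO charge, at B3LYP-D3(BJ)/def2-SVP. On the ring side, N5-O7 stands at 66% of its change in bond order at the transition state, and C6-O9 stands at 77% of its change in bond order. The blind forecast that N5-O7 would be the most advanced, with C6-O9 lagging, does not hold. On the aryl side, C3-N5 stands at 16% of its change in bond order, and C3-C4 stands at 21% of its change in bond order. On average the four forming and breaking bonds stand at 45% of their change in bond order. The saddle point also has a synchronicity of 0.61 at the transition state. The blind forecast that the transition state would be central holds: this is a central transition state.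

What happens on the two oxygens of the ring? The saddle point has a C4-O9 bond order of 1.48 at the transition state and an O7-C6 bond order of 1.66. The first oxygen goes from O9 with a charge of -0.30 e at the reactant end of the path to O9 with a charge of -0.46 e at the transition state. The second goes from O7 with a charge of -0.21 e at the reactant end of the path to O7 with a charge of -0.31 e at the transition state.

What remains is the energy. What follows is electronic energy at PBE0-D3(BJ)/def2-TZVP on geometries from B3LYP-D3(BJ)/def2-SVP in the gas phase wherever nothing else is named, with each barrier counted from the minimum at the reactant end of the path. The step as a whole comes out at a -39.1 kcal/mol reaction energy in electronic energy between the minima at the two ends of the path at PBE0-D3(BJ)/def2-TZVP//B3LYP-D3(BJ)/def2-SVP in the gas phase.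

Does a continuum medium shift the barrier? Going from the gas phase to the SMD (solvation model based on density) continuum model of acetonitrile at B3LYP-D3(BJ)/def2-SVP, in electronic energy, lowers the barrier, counted from the reactant at its lowest located minimum, by 1.1 kcal/mol. Going from the gas phase to the SMD (solvation model based on density) continuum model of toluene at B3LYP-D3(BJ)/def2-SVP, in electronic energy, moves the barrier, counted from the reactant at its lowest located minimum, by 0.4 kcal/mol, which counts as about the same.

How high is the barrier itself? With the saddle point and the minima on both sides kept as optimised at B3LYP-D3(BJ)/def2-SVP, the barrier in electronic energy above the minimum at the reactant end of the path in the gas phase comes to 42.0 kcal/mol at B3LYP-D3(BJ)/def2-SVP, 40.9 kcal/mol at B3LYP-D3(BJ)/6-31G(d), 43.0 kcal/mol at ωB97X-D/6-311+G(d,p), 49.3 kcal/mol at ωB97X-D/def2-SVP and 46.6 kcal/mol at PBE0-D3(BJ)/def2-TZVP. The blind forecast of 32.0 kcal/mol for the barrier in electronic energy above the minimum at the reactant end of the path at PBE0-D3(BJ)/def2-TZVP//B3LYP-D3(BJ)/def2-SVP in the gas phase lies 14.6 kcal/mol under the calculated value.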